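`Fc1cccc([C:4]([C:2]2=[C:9]([CH3:6])CCC2)=[O:7])c1>>Fc1cccc(/[C:4](=[C:2]2\CCC[C:9]2=[CH2:6])[OH:7])c1`

`C1C[C:9]([CH3:6])=[C:2]([C:4](C2CC2)=[O:7])C1>>C1C[C:9](=[CH2:6])/[C:2](=[C:4](/C2CC2)[OH:7])C1`

The two reactions drawn here belong to one class: read from left to right, each is a [1,5] sigmatropic shift of hydrogen from a methyl group, cis to the carbonyl group, to the oxygen of an enone or enal, giving a dienol.

What stays the same in both reactions is the core: a five-membered carbon ring with one double bond in it, a methyl group on one carbon of that double bond and a carbonyl group on the other. So each starting molecule is a ketone whose carbonyl group is joined directly to a ring alkene. In the labels, C2 and C9 are the two alkene carbons, C6 is the methyl carbon on C9, and C4 is the carbonyl carbon on C2, with O7 as its oxygen. H6 is the methyl hydrogen that moves. In both reactions the H6-C6 bond breaks and the H6-O7 bond forms. In the drawing, C6-C9 rises to a double bond, C9-C2 drops to a single bond, C2-C4 rises to a double bond and C4-O7 drops to a single bond.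

The one group that is changed is the group on C4. The 3-fluorophenyl member carries a benzene ring there, with fluorine at the meta position. The cyclopropyl member carries a three-membered carbon ring. C4 keeps its three neighbours, and it stands next to O7, the atom that takes up H6. Each product is a dienol: O7 bears the former H6 as a hydroxyl group on C4, C4 is double-bonded to C2, and C9 carries C6 as a methylene end.

At 1.0 kcal/mol or less a gap counts as too close to call; the zero of both barriers is the reactant at its lowest located minimum; each structure is optimised at B3LYP-D3(BJ)/def2-SVP, and the harmonic frequencies are computed on it at the same level; the barriers are given at B3LYP-D3(BJ)/def2-SVP, in the gas phase, all of them; for the free energies every molecule counts as an ideal gas at 1 atm and 298.15 K.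

In electronic energy one finds a barrier of 28.1 kcal/mol for the 3-fluorophenyl member and of 29.6 kcal/mol for the cyclopropyl member: the 3-fluorophenyl member has the lower barrier, by 1.5 kcal/mol.

The 3-fluorophenyl member's barrier stands at 26.3 kcal/mol and the cyclopropyl member's at 28.2 kcal/mol in free energy: the two lie 1.9 kcal/mol apart, and the 3-fluorophenyl member has the lower barrier.

The change from electronic energy to free energy moves the 3-fluorophenyl member's barrier by -1.8 kcal/mol and the cyclopropyl member's by -1.4 kcal/mol; with its sign, as the cyclopropyl member's barrier less the 3-fluorophenyl member's, the gap reads +1.5 kcal/mol and then +1.9 kcal/mol: a move of 0.4 kcal/mol.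

Taking the counted pairs of the class together, 199 pairs of 138 reactions, barriers move by 1.6 kcal/mol in the median, gaps by 0.2 kcal/mol, each taken without its sign; in eight of ten pairs the gap moves by 0.4 kcal/mol at most; the order that is called in electronic energy, in 77 pairs, stands in free energy in 66, is turned round in none and is too close to call in 11; this pair is among those counted.

Where a further pair of the class comes in, take the gap in electronic energy as the estimate of the gap in free energy, usually to within 0.4 kcal/mol; a barrier by itself moves by 1.6 kcal/mol in the median, at least twice as far as a gap (0.2 kcal/mol); how true the harmonic treatment is lies outside these numbers.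

The gap of this pair moves by 0.4 kcal/mol, which lies within the 0.4 kcal/mol that covers eight cases of ten; the order of the two holds, with the 3-fluorophenyl member the lower in electronic energy as in free energy.

How often such an estimate holds was counted on some computed cases of the class; for further cases it may hold less often.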